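The bonds we have to make and break belong to `C/[C:6]([C:5](=O)O)=[CH:2]/[O:9]O>>C[C:6]#[CH:2].O=[C:5](O)[O:9]O`: C5-O9 forms, C5-C6 breaks, C2-O9 breaks. Let us read the drawing slowly. C5 is the carboxyl carbon, bonded to C6. O9 is bonded to C2 and to a further oxygen. C6 also carries the methyl group, and C6-C2 is drawn double on the left and triple on the right. So the carboxyl carbon moves from C6 to O9, and the step ends in two products: one with the triple bond, one with C5 bonded to O9. At the saddle point the reacting atoms form a ring of four atoms.

Our geometries, the saddle point and the minima on both sides, come from optimisation at B3LYP-D3(BJ)/def2-SVP. Every other level we bring in is a single point on those geometries, and three stand on our board: B3LYP/def2-SVP, M06-2X/def2-TZVP and ωB97M-V/def2-TZVP. What barrier does each give for this one saddle point? What reaction energy does each give? How far apart do the numbers lie?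

To keep our bookkeeping plain, energies are given in electronic energy at B3LYP-D3(BJ)/def2-SVP in the gas phase, unless something else is named, and a barrier is counted from the minimum at the reactant end of the path. Our starting number is a barrier in electronic energy above the minimum at the reactant end of the path at B3LYP-D3(BJ)/def2-SVP in the gas phase that comes to 87.5 kcal/mol. Beside it we write a barrier in electronic energy above the minimum at the reactant end of the path at B3LYP/def2-SVP//B3LYP-D3(BJ)/def2-SVP in the gas phase that comes to 87.2 kcal/mol. The next name on the board gives a barrier in electronic energy above the minimum at the reactant end of the path at M06-2X/def2-TZVP//B3LYP-D3(BJ)/def2-SVP in the gas phase that comes to 85.4 kcal/mol. The calculation closes the row with a barrier in electronic energy above the minimum at the reactant end of the path at ωB97M-V/def2-TZVP//B3LYP-D3(BJ)/def2-SVP in the gas phase that comes to 83.5 kcal/mol.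

Now the reaction energies, in the same order. We start from a 32.7 kcal/mol reaction energy in electronic energy between the minima at the two ends of the path at B3LYP-D3(BJ)/def2-SVP in the gas phase. Beside it goes a 30.7 kcal/mol reaction energy in electronic energy between the minima at the two ends of the path at B3LYP/def2-SVP//B3LYP-D3(BJ)/def2-SVP in the gas phase. The next name on the board gives a 25.4 kcal/mol reaction energy in electronic energy between the minima at the two ends of the path at M06-2X/def2-TZVP//B3LYP-D3(BJ)/def2-SVP in the gas phase. The row ends with a 26.6 kcal/mol reaction energy in electronic energy between the minima at the two ends of the path at ωB97M-V/def2-TZVP//B3LYP-D3(BJ)/def2-SVP in the gas phase.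

Let us return to the barrier and write down the shifts against the level of our geometries, name by name. At B3LYP-D3(BJ)/def2-SVP, in electronic energy, the D3(BJ) dispersion term moves the barrier, counted from the minimum at the reactant end of the path, by 0.3 kcal/mol, which counts as about the same. For the next name on the board, going from B3LYP-D3(BJ)/def2-SVP to M06-2X/def2-TZVP//B3LYP-D3(BJ)/def2-SVP, in electronic energy in the gas phase, lowers the barrier, counted from the minimum at the reactant end of the path, by 2.1 kcal/mol. And for the final name, going from B3LYP-D3(BJ)/def2-SVP to ωB97M-V/def2-TZVP//B3LYP-D3(BJ)/def2-SVP, in electronic energy in the gas phase, lowers the barrier, counted from the minimum at the reactant end of the path, by 4.0 kcal/mol.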